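`CC(C)(C)/[CH:6]=[N+:8](/C)[O-:7].C[C:5]#[C:4]Br`

What is the barrier of the step below, and how does its number move with the level of theory and the medium?

The bonds to be made are C6-C5 and O7-C4, in the reaction `CC(C)(C)/[CH:6]=[N+:8](/C)[O-:7].C[C:5]#[C:4]Br>>CC(C)(C)[C@H:6]1[N:8](C)[O:7][C:4](Br)=[C:5]1C`. No bond is drawn as broken outright: C6-N8 drops to a single bond, and C5-C4 passes from the triple bond of the alkyne to the double bond of the ring. In the nitrone, C6 carries the tert-butyl group and N8 a methyl group, with the formal positive charge on N8 and the negative one on O7. On the other partner, C4 carries bromine and C5 a methyl group. C6 is joined to C5 and O7 to C4, so a ring of five atoms closes through N8, and the product has no formal charges.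

The step drawn here, read from left to right, is a 1,3-dipolar cycloaddition of a nitrone to an alkyne.

Three things are open. How high does the saddle point lie above the separated molecules? How far does that number move when the same geometries are taken to other levels? And what happens to it in a continuum medium?

Energies are given in electronic energy at ωB97M-V/def2-TZVP//B3LYP-D3(BJ)/def2-SVP in the gas phase and a barrier is counted from the separated molecules, unless something else is named. For the saddle point of this step, the calculation arrives at a barrier that comes to 18.5 kcal/mol above the separated molecules, in electronic energy at ωB97M-V/def2-TZVP//B3LYP-D3(BJ)/def2-SVP in the gas phase.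

Now the levels. Side by side, the barrier in electronic energy above the separated molecules in the gas phase, always with the saddle point and the minima on both sides as optimised at B3LYP-D3(BJ)/def2-SVP, comes to 14.1 kcal/mol at B3LYP-D3(BJ)/def2-SVP, 22.8 kcal/mol at B3LYP/6-31G(d), 18.1 kcal/mol at B3LYP-D3(BJ)/def2-TZVP, 17.1 kcal/mol at ωB97X-D/def2-SVP and 18.5 kcal/mol at ωB97M-V/def2-TZVP.

Three comparisons start from the level that produced the geometries. In the first, from B3LYP-D3(BJ)/def2-SVP to B3LYP/6-31G(d)//B3LYP-D3(BJ)/def2-SVP the barrier, counted from the separated molecules, rises by 8.7 kcal/mol; both barriers are in electronic energy in the gas phase. In the second, from B3LYP-D3(BJ)/def2-SVP to B3LYP-D3(BJ)/def2-TZVP//B3LYP-D3(BJ)/def2-SVP the barrier, counted from the separated molecules, rises by 4.0 kcal/mol; both barriers are in electronic energy in the gas phase. In the third, from B3LYP-D3(BJ)/def2-SVP to ωB97X-D/def2-SVP//B3LYP-D3(BJ)/def2-SVP the barrier, counted from the separated molecules, rises by 3.0 kcal/mol; both barriers are in electronic energy in the gas phase.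

The last question is the medium, with four continuum treatments to go through. In the first pair, the barrier, counted from the separated molecules, rises by 2.4 kcal/mol on the way from the gas phase into a conductor-like polarizable continuum model of acetonitrile, at B3LYP-D3(BJ)/def2-SVP, in electronic energy, and the barrier, counted from the separated molecules, rises by 1.9 kcal/mol on the way from the gas phase into the SMD (solvation model based on density) continuum model of acetonitrile, at B3LYP-D3(BJ)/def2-SVP, in electronic energy. In the second pair, the barrier, counted from the separated molecules, rises by 1.4 kcal/mol on the way from the gas phase into a conductor-like polarizable continuum model of toluene, at B3LYP-D3(BJ)/def2-SVP, in electronic energy, and the barrier, counted from the separated molecules, rises by 1.6 kcal/mol on the way from the gas phase into the SMD (solvation model based on density) continuum model of toluene, at B3LYP-D3(BJ)/def2-SVP, in electronic energy.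

The step leads to the product `C[C:5]1=[C:4](Br)[O:7][N:8](C)[C@@H:6]1C(C)(C)C`, the ring with bromine on C4. The path shows a -49.4 kcal/mol reaction energy between the minima at the two ends of the path, in electronic energy at ωB97M-V/def2-TZVP//B3LYP-D3(BJ)/def2-SVP in the gas phase. The geometry's own level gives a -46.0 kcal/mol reaction energy between the minima at the two ends of the path, in electronic energy at B3LYP-D3(BJ)/def2-SVP in the gas phase.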